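We put the step on the board: `[c:2]1([cH:9]c(c[c:4]([cH:7]1)[O:3][CH2:6][CH:8]=[CH2:10])O)C#Cc1cc(cc(c1)O)O>>c1c(cc(O)cc1O)C#C[C:2]1[C@H:7]([C:4](=[O:3])C=C([CH:9]=1)O)[CH2:10][CH:8]=[CH2:6]`. Let us read what sits around the reacting atoms. O3 joins the ring at C4 and carries the allyl chain: C6 next to oxygen, then C8, then the terminal C10. C7 is the ring carbon between C4 and C2, and it bears a hydrogen. C2 carries the alkyne, and the other end of the alkyne holds a second ring with two hydroxyl groups. C9, the other ring neighbour of C2, stands next to a ring carbon with a hydroxyl group.

What happens here is a Claisen shift of an allyl aryl ether.

C10-C7 forms and C6-O3 breaks. In the product, C7 holds a hydrogen and the allyl chain, now attached through C10. O3-C4 becomes double, and so does C8-C6, while C10-C8 becomes single. In the ring, C4-C7 and C2-C7 drop to single bonds, and C9-C2 rises to a double bond.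

The reactant has C6-O3 at 1.42 Å in the path's first minimum, and the product has C10-C7 measuring 1.55 Å at the product end. What are these two distances at the transition state? The optimised structure there has lengths of 2.15 Å for C10-C7 and 2.03 Å for C6-O3 at the transition state.

We turn to the bonding, where Wiberg bond orders stem from GFN2-xTB. How far have the two reacting bonds changed? The transition state has a bond order of 0.37 for C10-C7 at the saddle point and a bond order of 0.35 for C6-O3. And the bonds around them? In the chain, the calculation gives a bond order of 1.47 for C8-C6 and a bond order of 1.46 for C10-C8. On either side of C7, the ring shows a bond order of 1.20 for C4-C7 and a bond order of 1.20 for C2-C7. Toward the carbonyl group, the same structure has a bond order of 1.41 for O3-C4.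

How high is the barrier, and what is the reaction energy? For the energies, barriers start from the path's first minimum, in gas-phase electronic energy, unless noted. A neural network potential named OrbMol v2 provided both geometries and energies. This step has a barrier that comes to 36.2 kcal/mol. The calculation also gives a reaction energy of 3.5 kcal/mol from one end of the path to the other. The path was followed from one starting conformer. The potential was built to copy ωB97M-V in def2-TZVPD. To match DFT on similar steps, the energy of the saddle point was lowered by three tenths of a kcal/mol.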